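Two bonds have to be made in `CCC(=O)[N-:1][N+:9](C)=[CH2:7].FC(F)(F)[C:8]#[CH:6]>>CCC(=O)[N:1]1[N:9](C)[CH2:7][CH:6]=[C:8]1C(F)(F)F`: C7-C6 and N1-C8. Nothing has to break outright. C7-N9 drops to a single bond, and C6-C8, drawn as a triple bond in `C#CC(F)(F)F`, stands as a double bond in `CCC(=O)N1C(C(F)(F)F)=CCN1C`. As drawn, from left to right, this step is a 1,3-dipolar cycloaddition of an azomethine imine to an alkyne.

Reading the partners, for later me. In `CCC(=O)[N-:1][N+:9](C)=[CH2:7]`, N1 carries the acyl group and a formal negative charge, N9 carries the methyl group and a formal positive charge, and C7 is the methylene end, double-bonded to N9. The chain N1, N9, C7 is the three-atom unit. In `FC(F)(F)[C:8]#[CH:6]`, C8 bears the trifluoromethyl group and C6 bears the terminal hydrogen. The alkyne brings two atoms, C6 and C8. C7 ends up on C6 and N1 on C8, so the trifluoromethyl group sits on the ring carbon bonded to N1, and C6 keeps its hydrogen. The product holds a five-membered ring. The acyl group stays on N1, the methyl group stays on N9, and both nitrogens are neutral as drawn in the product.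

Open for now: the height of the climb, the place of the transition state, and the order in which C7-C6 and N1-C8 change.

Conventions for everything below: the level is B3LYP-D3(BJ)/def2-SVP in the gas phase, the energies are given in electronic energy and a barrier is counted from the complex of the two partners, unless something else is named. For the bonds, by bond order is meant the Wiberg bond order in the IAO basis.

The atom pairs to watch are C7 with C6 and N1 with C8. In the calculation, 2% into the stretch of the path in which the bonds change, the electronic energy at B3LYP-D3(BJ)/def2-SVP in the gas phase stands at 3.1 kcal/mol above the complex of the two partners; C7-C6 is 2.69 Å long (bond order 0.07), N1-C8 is 2.64 Å long (0.07).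

How high is the barrier? The calculation gives a barrier that comes to 6.6 kcal/mol in electronic energy above the complex of the two partners at B3LYP-D3(BJ)/def2-SVP in the gas phase, with a barrier that comes to 9.7 kcal/mol in electronic energy above the complex of the two partners at ωB97M-V/def2-TZVP//B3LYP-D3(BJ)/def2-SVP in the gas phase right beside it.

Where does the transition state lie? 31% of the stretch of the path in which the bonds change lies before the transition state. Back to C7 with C6 and N1 with C8, computed: 31% into the stretch of the path in which the bonds change, the electronic energy at B3LYP-D3(BJ)/def2-SVP in the gas phase stands at 6.6 kcal/mol above the complex of the two partners; C7-C6 is 2.24 Å long (bond order 0.29), N1-C8 is 2.38 Å long (0.22). From the point at 31% of that stretch the energy has 67.8 kcal/mol yet to fall to the minimum at the product end of the path. The step as a whole carries a -61.2 kcal/mol reaction energy in electronic energy between the minima at the two ends of the path at B3LYP-D3(BJ)/def2-SVP in the gas phase.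

How far have the bond changes come at the transition state? Judged by how far the bond changes have come at the transition state, 23% on average (under 40% early, over 60% late), the transition state is early; the per cent of the stretch says where it lies on the way, which is another measure.

Do C7-C6 and N1-C8 change together or one after the other? Along the path N1-C8 lags behind C7-C6. Per bond, C7-C6 reaches half of its change at 44% of the stretch of the path in which the bonds change, and N1-C8 reaches half of its change at 61% of that stretch. The path runs in one stage.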